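A hydroxyl group and a single hydrogen share one ring carbon at the reacting end of this molecule, and the next ring carbon along bears a second hydroxyl group: `O[C@@H]1C[C@@H:4]1[OH:5]>>[H][H].O[C@@H]1C[C:4]1=[O:5]`. A hydrogen-hydrogen bond forms, a carbon-hydrogen bond breaks, a hydrogen-oxygen bond breaks and a carbon-oxygen single bond becomes a double bond: this step and the other members of its class, steps that start from one molecule, taken from two public data sets and computed anew, share this pattern of bonds. Membership goes by the changing bonds and by which of them share an atom, not by what else the molecule bears; the largest member has 9 non-hydrogen atoms.

The starting material is cyclopropane-1,2-diol, a three-membered carbon ring made up of two carbons bearing hydroxyl groups and one methylene carbon. The carbon that reacts is C4, which holds H4 directly and also holds O5, the oxygen of its hydroxyl group, whose own hydrogen is H5. The two hydrogens that go sit on neighbouring atoms, one on carbon and one on oxygen. One neutral molecule goes in and two neutral molecules come out. The C4-H4 bond breaks, the O5-H5 bond breaks, and the H5-H4 bond forms, giving a molecule of dihydrogen. The O5-C4 bond rises to a double bond. The organic product is a hydroxycyclopropanone, and what is new in it is the ketone carbonyl in the three-membered ring: C4 now bears only O5 and its two ring neighbours, and O5 bears no hydrogen. At the saddle point, H5, H4, C4 and O5 form a ring of four atoms.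

The geometries come from B3LYP-D3(BJ)/def2-SVP; the barriers, electronic energies in the gas phase, count from the minimum at the reactant end of the path. The barrier of this step: 93.8 kcal/mol at B3LYP-D3(BJ)/def2-SVP; 96.0 kcal/mol at ωB97M-V/def2-TZVP; the move, +2.2 kcal/mol. That move has a median of +2.6 kcal/mol in its class (106 steps computed alike) and runs from +1.9 kcal/mol to +5.4 kcal/mol in eight of ten: this step lies inside that span. The class's median move, +2.6 kcal/mol, is smaller than the allowance, so it is the allowance that counts; the barrier at ωB97M-V/def2-TZVP of a next step computed alike is estimated by its barrier at B3LYP-D3(BJ)/def2-SVP with the class's median added, give or take 2.8 kcal/mol: eight of ten or more of the counted steps lay inside. With nothing added this step's barriers at B3LYP-D3(BJ)/def2-SVP and at ωB97M-V/def2-TZVP lie 2.2 kcal/mol apart; once the median is added the distance is 0.4 kcal/mol (the sum: 96.4 kcal/mol): within the allowance. This step is one of the 106 steps counted.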